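Let us put the step on the board: `CC1(C#N)C[C:6](=[O+:7][O-:1])C1>>CC1(C#N)C[C:6]2(C1)[O:7][O:1]2`. The drawing has a four-membered carbon ring. One ring carbon carries a methyl group and a cyano group, and the ring carbon across from it is C6. Neither of those two groups sits on C6, whose ring neighbours are two methylene groups. C6 is doubly bonded to O7, O7 bears a formal positive charge, and O1 at the end of the chain bears a formal negative charge. On the right of the arrow both formal charges are gone. C6-O1 forms, and C6-O7 drops to a single bond. The product has a three-membered ring of one carbon and two oxygens, and that carbon also belongs to the four-membered ring.

As drawn, from left to right, this step is a closure of a carbonyl oxide to a dioxirane.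

The saddle point and the minima on both sides are optimised at B3LYP-D3(BJ)/def2-SVP, and every other level is a single point on those structures. How high is the barrier for this closure? What does each of the other levels give for this same saddle point, and how far does each number stand from the first? Energies are given in electronic energy at B3LYP-D3(BJ)/def2-SVP in the gas phase and a barrier is counted from the reactant at its lowest located minimum, unless something else is named.

We begin with a barrier of 20.1 kcal/mol above the reactant at its lowest located minimum, in electronic energy at B3LYP-D3(BJ)/def2-SVP in the gas phase. Beside it we write a barrier of 21.1 kcal/mol above the reactant at its lowest located minimum, in electronic energy at PBE0-D3(BJ)/def2-SVP//B3LYP-D3(BJ)/def2-SVP in the gas phase. Next comes a barrier of 19.9 kcal/mol above the reactant at its lowest located minimum, in electronic energy at M06-2X/def2-TZVP//B3LYP-D3(BJ)/def2-SVP in the gas phase. The calculation then offers a barrier of 20.6 kcal/mol above the reactant at its lowest located minimum, in electronic energy at ωB97X-D/def2-SVP//B3LYP-D3(BJ)/def2-SVP in the gas phase. The following line holds a barrier of 19.5 kcal/mol above the reactant at its lowest located minimum, in electronic energy at ωB97X-D/def2-TZVP//B3LYP-D3(BJ)/def2-SVP in the gas phase. We end the round with a barrier of 17.2 kcal/mol above the reactant at its lowest located minimum, in electronic energy at ωB97M-V/def2-TZVP//B3LYP-D3(BJ)/def2-SVP in the gas phase.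

Now the product end of the path. We start this row with a reaction energy of -22.9 kcal/mol between the reactant and the product, each at its lowest located minimum, in electronic energy at B3LYP-D3(BJ)/def2-SVP in the gas phase. Beside it stands a reaction energy of -26.2 kcal/mol between the reactant and the product, each at its lowest located minimum, in electronic energy at PBE0-D3(BJ)/def2-SVP//B3LYP-D3(BJ)/def2-SVP in the gas phase. Next on the board is a reaction energy of -28.5 kcal/mol between the reactant and the product, each at its lowest located minimum, in electronic energy at M06-2X/def2-TZVP//B3LYP-D3(BJ)/def2-SVP in the gas phase. We then write a reaction energy of -27.0 kcal/mol between the reactant and the product, each at its lowest located minimum, in electronic energy at ωB97X-D/def2-SVP//B3LYP-D3(BJ)/def2-SVP in the gas phase. After that comes a reaction energy of -25.5 kcal/mol between the reactant and the product, each at its lowest located minimum, in electronic energy at ωB97X-D/def2-TZVP//B3LYP-D3(BJ)/def2-SVP in the gas phase. The row ends with a reaction energy of -27.3 kcal/mol between the reactant and the product, each at its lowest located minimum, in electronic energy at ωB97M-V/def2-TZVP//B3LYP-D3(BJ)/def2-SVP in the gas phase.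

Back to the barriers, then: how far does each one stand from the first we wrote? We go down the lines in the same order. On the top line, with B3LYP-D3(BJ)/def2-SVP as the reference, PBE0-D3(BJ)/def2-SVP//B3LYP-D3(BJ)/def2-SVP moves the barrier, counted from the reactant at its lowest located minimum, by no more than 1.0 kcal/mol, in electronic energy in the gas phase: the two values count as about the same. On the next, with B3LYP-D3(BJ)/def2-SVP as the reference, M06-2X/def2-TZVP//B3LYP-D3(BJ)/def2-SVP moves the barrier, counted from the reactant at its lowest located minimum, by no more than 0.2 kcal/mol, in electronic energy in the gas phase: the two values count as about the same. One line down, with B3LYP-D3(BJ)/def2-SVP as the reference, ωB97X-D/def2-SVP//B3LYP-D3(BJ)/def2-SVP moves the barrier, counted from the reactant at its lowest located minimum, by no more than 0.5 kcal/mol, in electronic energy in the gas phase: the two values count as about the same. Below that, with B3LYP-D3(BJ)/def2-SVP as the reference, ωB97X-D/def2-TZVP//B3LYP-D3(BJ)/def2-SVP moves the barrier, counted from the reactant at its lowest located minimum, by no more than 0.6 kcal/mol, in electronic energy in the gas phase: the two values count as about the same. And on the bottom line, with B3LYP-D3(BJ)/def2-SVP as the reference, ωB97M-V/def2-TZVP//B3LYP-D3(BJ)/def2-SVP gives a barrier, counted from the reactant at its lowest located minimum, that is 2.9 kcal/mol lower, in electronic energy in the gas phase.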